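Take `C=[C:6]=[C:9](O)[C:2](N)(O)[OH:1]>>C=[C:6]([OH:1])/[C:9](O)=[C:2](\N)O`: how high is the barrier of this step in two kinds of calculation, and what do I allow for on a next step of its kind?

C6-O1 has to be made and C2-O1 has to be broken. A class here gathers steps in which the same bonds change; in this step a carbon-oxygen bond forms, a carbon-oxygen bond breaks, a carbon-carbon single bond becomes a double bond and a carbon-carbon double bond becomes a single bond; its fellow members are steps that start from one molecule, from two public data sets, recomputed here. The class takes in which changing bonds share an atom and leaves out all else in a structure; in size the members go up to 10 non-hydrogen atoms.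

The reactant, `C=[C:6]=[C:9](O)[C:2](N)(O)[OH:1]`, is an open chain of four carbons with an allene at one end: a methylene end is double-bonded to C6, and C6 is double-bonded to C9. C9 bears a hydroxyl group and is joined by a single bond to C2. C2 is a saturated carbon: besides C9 it holds an amino group and two hydroxyl groups, and O1 is the oxygen of one of them. C2, C9 and C6 lie in a row, and the hydroxyl group of O1 shifts from one end of that row to the other. C9-C6 drops to a single bond and C9-C2 rises to a double bond. At the saddle point O1, C2, C9 and C6 form a ring of four atoms. The product, `C=[C:6]([OH:1])/[C:9](O)=[C:2](\N)O`, is a diene; new in it are a hydroxyl group on C6 and a doubly bonded C2 that bears the amino group and one hydroxyl group.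

Geometries from B3LYP-D3(BJ)/def2-SVP; on them electronic energies in the gas phase, barriers from the minimum at the reactant end of the path. From B3LYP-D3(BJ)/def2-SVP to ωB97M-V/def2-TZVP this step's barrier goes from 59.1 kcal/mol to 63.2 kcal/mol: by +4.1 kcal/mol. Its class, 302 steps computed alike, has a median of +0.7 kcal/mol for that change, with eight of ten from -1.5 kcal/mol to +4.4 kcal/mol: this step lies inside that span. The class moves by +0.7 kcal/mol in the median, by less than its allowance; on a single step the median may help or not; the barrier at ωB97M-V/def2-TZVP of a next step computed alike is estimated by its barrier at B3LYP-D3(BJ)/def2-SVP with the class's median added, give or take 3.7 kcal/mol: in the class itself that held for eight of ten or more of the steps. For this step the sum of 59.1 kcal/mol and the median is 59.8 kcal/mol; the barrier at ωB97M-V/def2-TZVP is 63.2 kcal/mol, 3.4 kcal/mol away, within the allowance; without the median the distance is 4.1 kcal/mol. The 302 steps counted include this step.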